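`Fc1ccc([C@H:6]([O:1][CH:5]=[CH2:4])[CH:9]=[CH2:8])cc1`

I start with the ring. Six atoms carry every change: O1, C5, C4, C8, C9, C6. In the reactant `Fc1ccc([C@H:6]([O:1][CH:5]=[CH2:4])[CH:9]=[CH2:8])cc1` five links of that loop already exist. O1 is bonded to C6 and to C5. C5 is doubly bonded to C4. C6 carries the fluorophenyl ring and the vinyl group, whose atoms are C9 and C8. The missing link is the one between the two methylene ends, C4 and C8.

Now the product, `Fc1ccc(/[CH:6]=[CH:9]/[CH2:8][CH2:4][CH:5]=[O:1])cc1`. I go round the loop and note each bond. C4-C8 forms. O1-C6 breaks. C5-O1 rises to a double bond, so an aldehyde appears. C6-C9 rises to a double bond, next to the aryl ring. C4-C5 drops to a single bond. C9-C8 drops to a single bond. One bond forms, one breaks, four change their order. The whole reaction is `Fc1ccc([C@H:6]([O:1][CH:5]=[CH2:4])[CH:9]=[CH2:8])cc1>>Fc1ccc(/[CH:6]=[CH:9]/[CH2:8][CH2:4][CH:5]=[O:1])cc1`.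

In the calculation the six reacting atoms form a ring at the transition state, and its shape is boat.

What is open? How do the atoms stand at the start of the stretch in which the bonds change? Where in that stretch does the transition state lie? How high is it? Do C4-C8 and O1-C6 change together, or one after the other?

I need conventions before any number. On energies, what follows is electronic energy at B3LYP-D3(BJ)/def2-SVP in the gas phase wherever nothing else is named, with each barrier counted from the minimum at the reactant end of the path. On bonding, the bond orders are of Wiberg's kind, in the IAO basis.

I go to the reactant end. The two things to look at are the gap between the methylene carbons and the bond from oxygen to the benzylic carbon. The computed path has a point close to that end: at 2% of the stretch of the path in which the bonds change the electronic energy at B3LYP-D3(BJ)/def2-SVP in the gas phase is 15.3 kcal/mol above the minimum at the reactant end of the path, with C4-C8 at 2.94 Å (bond order 0.02), O1-C6 at 1.50 Å (0.84).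

I move on along the path. I keep my eye on the same two contacts and on the energy. The next thing to settle is the position of the top. According to the calculation, the transition state comes at 40% of the stretch of the path in which the bonds change. I take the point of the path that lies there and look at both bonds again: at 40% of the stretch of the path in which the bonds change the electronic energy at B3LYP-D3(BJ)/def2-SVP in the gas phase is 26.3 kcal/mol above the minimum at the reactant end of the path, with C4-C8 at 2.62 Å (bond order 0.21), O1-C6 at 2.02 Å (0.35).

Now the height. The path's own level yields a barrier in electronic energy above the minimum at the reactant end of the path at B3LYP-D3(BJ)/def2-SVP in the gas phase that comes to 26.3 kcal/mol. Beside it I set the second level on the same geometry, which yields a barrier in electronic energy above the minimum at the reactant end of the path at ωB97M-V/def2-TZVP//B3LYP-D3(BJ)/def2-SVP in the gas phase that comes to 34.0 kcal/mol.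

One question remains, the sequence of the two bonds as drawn. I have followed the ring from one end toward the other, and the answer comes from the bond orders along the whole stretch: along the path O1-C6 changes before C4-C8.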